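Exam question: for the step `C[c:8]1[n:6][cH:11][cH:10][n:7][n:2]1.C[C:9](C1CC1)=[CH2:5]>>C[C@:8]12[N:6]=[CH:11][C@H:10]([N:7]=[N:2]1)[C@@:9](C)(C1CC1)[CH2:5]2`, which bonds change, and how high is the barrier?

Two new bonds have to be made: C8-C5 and C10-C9. Nothing has to be broken outright, and every other change on the way is a change of bond order. The two partners are the triazine `C[c:8]1[n:6][cH:11][cH:10][n:7][n:2]1` and the alkene `[CH2:5]=[C:9](C)C1CC1`. In the triazine, C8 bears the methyl group and C10 bears a hydrogen. These two carbons stand across the six-membered ring from each other, linked through N6 and C11 on one side and through N2 and N7 on the other. In the alkene, C5 is the methylene end, and C9 is the inner carbon, which bears a methyl group and the cyclopropyl group. The connectivity is therefore fixed by the drawing: the methylene end C5 binds to the methyl-bearing C8, and C9 binds to the hydrogen-bearing C10. Both new bonds belong to the same step.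

The ring has to rearrange around them. C8-N2 and N7-C10 drop to single bonds, and so do C8-N6 and C11-C10. N2-N7 rises to a double bond, and N6-C11 rises to a double bond as well. On the alkene side, C5-C9 drops to a single bond. In the product, C8 and C10 each carry four single bonds and serve as the bridgeheads of a bicyclic adduct. Three bridges of two atoms each join them: N2 and N7, N6 and C11, and C5 and C9. C9 ends up with four carbon neighbours. The cyclopropyl ring and both methyl groups take no part in the bond changes, and every atom of the two partners stays in the adduct. That leaves the barrier on the way to this adduct.

Energies are electronic, at B3LYP-D3(BJ)/def2-SVP; the barrier is counted from the complex of the two partners; each number in a solvent rests on single points at the gas-phase geometries and is set against the gas phase; 0.5 kcal/mol or less counts as about the same. For this step the calculation finds a barrier of 23.1 kcal/mol in the gas phase. In acetonitrile the conductor-like model lowers the barrier by 0.9 kcal/mol and SMD lowers it by 0.3 kcal/mol: the second counts as about the same as in the gas phase. In toluene the conductor-like model lowers the barrier by 0.5 kcal/mol and SMD raises it by 0.4 kcal/mol: both count as about the same as in the gas phase. In the conductor-like model the barrier comes out about the same in acetonitrile and in toluene: 0.4 kcal/mol apart. The charges are IAO charges. The labelled atoms are the ring atoms C8, N6, C11, C10, N7 and N2 of the triazine and the alkene carbons C5 and C9; at them C8-C5 and C10-C9 form, N2-N7 and N6-C11 rise to double bonds, and C8-N2, N7-C10, C8-N6, C11-C10 and C5-C9 drop to single bonds. Signs aside, the labelled atoms bear about as much charge at the transition state as at the reactant end of the path. Take 100 steps computed alike whose labelled atoms bear about as much charge, signs aside, at the transition state: acetonitrile in the conductor-like model lowers the barrier in 51 of them, leaves it about the same in 33 and raises it in 16; this step is among the 51 with the lower barrier; in SMD acetonitrile leaves this step's barrier about the same.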